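`CC(C)(C)[N:7]=[N+:6]=[N-:3].COC[CH:5]=[CH2:4]>>COC[C@H:5]1[N:7](C(C)(C)C)[N:6]=[N:3][CH2:4]1`

`Clc1ccc([N:7]=[N+:6]=[N-:3])cc1.COC[CH:5]=[CH2:4]>>COC[C@@H:5]1[N:7](c2ccc(Cl)cc2)[N:6]=[N:3][CH2:4]1`

Each of the two reactions drawn here, read from left to right, is a 1,3-dipolar cycloaddition of an azide to an alkene.

Both reactions share the alkene, allyl methyl ether, and the reacting atoms carry the same labels in the two drawings. Its double bond joins C5, which bears a methoxymethyl group, to C4, a terminal methylene carbon. The other partner in each reaction is an organic azide, a chain of three nitrogen atoms: N7 carries the substituent, N6 in the middle has a formal positive charge, and N3 at the end has a formal negative charge. In both reactions two bonds form, N7-C5 and N3-C4. No bond breaks: C5-C4 drops to a single bond, and N7-N6 drops to a single bond. The one group that is changed is the substituent on N7, an atom that gains a bond. In the tert-butyl member, N7 is attached to a quaternary carbon bearing three methyl groups. In the 4-chlorophenyl member, N7 is attached directly to a carbon of a benzene ring, and the chlorine atom stands in the para position of that ring, further off from the reacting atoms. Each product is a neutral triazoline, a ring of five atoms in which N7, N6, N3, C4 and C5 follow one another. A double bond joins N6 and N3. N7 keeps its substituent, and C5, the ring neighbour of N7, keeps the methoxymethyl group.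

The zero of both barriers is the separated molecules; which barrier is the lower is said only for gaps over 1.0 kcal/mol; all barriers here are electronic energies in the gas phase; one set of geometries, from B3LYP-D3(BJ)/def2-SVP, serves both levels.

At M06-2X/def2-TZVP the calculation gives 22.2 kcal/mol for the tert-butyl member and 19.1 kcal/mol for the 4-chlorophenyl member; the gap is 3.1 kcal/mol, and the lower barrier is the 4-chlorophenyl member's.

The tert-butyl member comes to a barrier of 19.5 kcal/mol at ωB97M-V/def2-TZVP, the 4-chlorophenyl member to one of 16.6 kcal/mol: the 4-chlorophenyl member has the lower barrier, by 2.9 kcal/mol.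

Going from M06-2X/def2-TZVP to ωB97M-V/def2-TZVP, the barrier of the tert-butyl member moves by -2.7 kcal/mol, that of the 4-chlorophenyl member by -2.5 kcal/mol; with its sign, as the 4-chlorophenyl member's barrier less the tert-butyl member's, the gap reads -3.1 kcal/mol and then -2.9 kcal/mol: a move of 0.2 kcal/mol.

Taking the counted pairs of the class together, 490 pairs of 505 reactions, 2.3 kcal/mol is the median size of a barrier's move and 0.2 kcal/mol that of a gap's; eight of ten gaps move by 0.4 kcal/mol or less; where the gap is called at M06-2X/def2-TZVP, in 271 pairs, the order holds at ωB97M-V/def2-TZVP in 256, turns in none and is too close to call in 15; this pair is one of those counted.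

As for a further pair of this class, take the gap at M06-2X/def2-TZVP as the estimate of the gap at ωB97M-V/def2-TZVP, usually to within 0.4 kcal/mol; against a gap's 0.2 kcal/mol, a barrier's own median move is 2.3 kcal/mol: twice as much or more; the 0.4 kcal/mol comes from the spread of the gaps' moves and says nothing of the error of either level.

With 0.2 kcal/mol, the move of this pair's gap lies within the allowance of 0.4 kcal/mol; the pair's order holds: the 4-chlorophenyl member has the lower barrier at M06-2X/def2-TZVP and at ωB97M-V/def2-TZVP.

How often such an estimate holds was counted on some computed cases of the class; for further cases it may hold less often.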